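`C[CH:8]=[N+:7]=[N-:1].COc1ccc([N:4]=[C:9]=[S:2])cc1`

Start with what hangs on the atoms that react. The diazo carbon C8 carries a methyl group and one hydrogen. It is joined to N7, which is joined in turn to the end nitrogen N1. In the other partner, C9 is the middle carbon of the isothiocyanate group, with S2 on one side and N4 on the other. N4 carries a benzene ring with a methoxy group opposite the nitrogen. Drawn in full, the step is `C[CH:8]=[N+:7]=[N-:1].COc1ccc([N:4]=[C:9]=[S:2])cc1>>COc1ccc(/[N:4]=[C:9]2/[N:1]=[N:7][C@H:8](C)[S:2]2)cc1`.

As drawn, from left to right, this step is a 1,3-dipolar cycloaddition of a diazo compound to an isothiocyanate. This way round at the carbon-sulfur double bond is one of several ways in which these two partners could add: at either double bond of the isothiocyanate group, and either way round at each; calculation alone does not settle which way such partners take in an experiment.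

In the drawing, C8-S2 forms and N1-C9 forms. C8-N7 drops to a single bond, and S2-C9 drops to a single bond. The new ring has five atoms: two carbons, two nitrogens and one sulfur.

How high is the pass between the separate partners and that ring? How much does its height move from one kind of energy to the next? Where does the step end?

First the ground rules: the setting, unless another is named: electronic energy, ωB97M-V/def2-TZVP//B3LYP-D3(BJ)/def2-SVP, the gas phase, with a barrier measured from the separated molecules. For the bare climb, the calculation finds a barrier of 19.2 kcal/mol above the separated molecules, in electronic energy at ωB97M-V/def2-TZVP//B3LYP-D3(BJ)/def2-SVP in the gas phase.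

Zero-point energy is the vibrational energy that a molecule keeps even in its lowest state. Counting that term gives a barrier of 20.3 kcal/mol above the separated molecules, in electronic energy with zero-point energy at ωB97M-V/def2-TZVP//B3LYP-D3(BJ)/def2-SVP in the gas phase. Enthalpy comes next, with a barrier of 19.6 kcal/mol above the separated molecules, in enthalpy at ωB97M-V/def2-TZVP//B3LYP-D3(BJ)/def2-SVP in the gas phase.

Now comes the kind of energy a synthetic chemist tends to reach for. The plain harmonic treatment of free energy yields a barrier of 33.4 kcal/mol above the separated molecules, in free energy (harmonic, 1 atm) at ωB97M-V/def2-TZVP//B3LYP-D3(BJ)/def2-SVP in the gas phase. Handling the low modes differently brings a barrier of 33.8 kcal/mol above the separated molecules, in free energy (low modes after Grimme, 1 atm) at ωB97M-V/def2-TZVP//B3LYP-D3(BJ)/def2-SVP in the gas phase.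

The standard state is the remaining choice here. With the harmonic treatment, the same saddle point shows a barrier of 31.5 kcal/mol above the separated molecules, in free energy (harmonic, 1 M) at ωB97M-V/def2-TZVP//B3LYP-D3(BJ)/def2-SVP in the gas phase. With the low-mode treatment, it shows a barrier of 31.9 kcal/mol above the separated molecules, in free energy (low modes after Grimme, 1 M) at ωB97M-V/def2-TZVP//B3LYP-D3(BJ)/def2-SVP in the gas phase.

That leaves the far end of the path, the ring itself. The step has a -10.9 kcal/mol reaction energy between the minima at the two ends of the path, in electronic energy at B3LYP-D3(BJ)/def2-SVP in the gas phase. The calculation also reports a -18.6 kcal/mol reaction energy between the minima at the two ends of the path, in electronic energy at ωB97M-V/def2-TZVP//B3LYP-D3(BJ)/def2-SVP in the gas phase.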